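Question: which bonds change, and between which labelled atoms, in the reaction `c1ccc([C:2]2=[C:1](C3OCCO3)[C:7](=[O:6])[C:3](=[O:10])[O:4]2)cc1>>[O+:10]#[C-:3].c1ccc([C:2](=[O:4])[C:1](C2OCCO2)=[C:7]=[O:6])cc1`?

As drawn, from left to right, this step is a loss of carbon monoxide from a furan-2,3-dione to an alpha-oxoketene.

O4-C3 breaks and C3-C7 breaks, and these two bonds both end at C3. No pair of atoms that stands unbonded in the reactant becomes bonded in the products. The reactant holds a five-membered ring of four carbons and one oxygen, which runs O4, C2, C1, C7, C3 and back to O4. The ring's one carbon-carbon double bond joins C2 and C1. Besides C1 and O4, C2 carries a phenyl group. Besides C2 and C7, C1 carries a dioxolane, a second five-membered ring of three carbons and two oxygens, attached through the carbon that bears both of those oxygens. No bond of the dioxolane or of the phenyl group changes. C7 and C3 are neighbouring carbonyl carbons: C7 bears O6 and C3 bears O10, each by a double bond as drawn. C3 has O4 as its remaining partner, so it is the carbonyl carbon of a cyclic ester, and O4 is the ring oxygen of that ester.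

The products hold no ring made of these five atoms. C3 departs with O10 as carbon monoxide: C3-O10 rises to a triple bond, and the drawn formal charges are negative on C3 and positive on O10. In the open-chain product O4-C2 rises to a double bond, which makes C2 a ketone carbon bearing the phenyl group. C1-C2 drops to a single bond and C7-C1 rises to a double bond. C1 now stands between the ketone carbon and C7 and still carries the dioxolane, while C7, with O6 still double-bonded to it, ends a ketene unit.

Counted from the reactant at its lowest located minimum; in this class one molecule passes through the saddle point; all at B3LYP-D3(BJ)/def2-SVP, geometries and harmonic frequencies too, as an ideal gas at 298.15 K and 1 atm.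

A Gibbs free energy of activation adds to the electronic barrier the changes in zero-point energy, thermal enthalpy and, times minus the temperature, entropy.

In electronic energy 32.4 kcal/mol, in free energy 27.8 kcal/mol: this reaction's correction comes to -4.6 kcal/mol.

The entropy term alone comes to -2.4 kcal/mol: a single molecule keeps its translation and nearly all its rotation on the way to the saddle point.

Over 313 counted reactions of the class: a median of -4.0 kcal/mol, -4.5 kcal/mol to -3.2 kcal/mol for four in five; here it lies under that range.

Among these reactions a correction of -4.0 kcal/mol brought the electronic barrier to the one in free energy, within a margin of 0.8 kcal/mol, in at least four cases in five.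

For this reaction the median correction gives 28.4 kcal/mol, the computed barrier 27.8 kcal/mol: a gap of 0.6 kcal/mol, inside the margin; the margin is the longer of that range's two sides from the median, so a reaction beyond the end nearer the median can still lie inside it.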